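In `FC(F)(F)[C:3]#[N+:4][N-:7]c1ccccc1.COC[C:5]#[N:2]>>COC[c:5]1[n:7](-c2ccccc2)[n:4][c:3](C(F)(F)F)[n:2]1`, a trifluoromethyl group sits on C3 and a phenyl ring on N7, while a methoxymethyl group sits on C5. As drawn, from left to right, this step is a 1,3-dipolar cycloaddition of a nitrile imine to a cyano group. In the nitrile imine, three atoms form the reacting chain: C3 is joined to N4 by a triple bond, N4 carries a formal positive charge, and N7, joined to N4 by a single bond, carries a formal negative charge. Its two ends, C3 and N7, are the atoms that take up new bonds. The partner, methoxyacetonitrile, brings the triple bond N2-C5, with N2 as a terminal atom that bears no substituent. Two bonds form: C3-N2 links the carbon that bears the trifluoromethyl group to the cyano nitrogen, and N7-C5 links the nitrogen that bears the phenyl ring to the cyano carbon. In the product, these two bonds close a five-membered triazole ring of three nitrogen and two carbon atoms, in which N2 stands between C3 and C5 and N4 stands between C3 and N7. C3-N4 and N2-C5, triple in the reactants, are now ring bonds, and the product is drawn neutral. Gas phase, electronic energies, barriers from the separated molecules; the geometries come from B3LYP-D3(BJ)/def2-SVP. This step's barrier is 2.2 kcal/mol at B3LYP-D3(BJ)/def2-SVP and 5.9 kcal/mol at ωB97M-V/def2-TZVP: it moves by +3.7 kcal/mol. The median move among 48 steps of its class computed alike is +3.8 kcal/mol; between +2.6 kcal/mol and +4.9 kcal/mol fall eight of ten moves: this step lies inside that span. Take what B3LYP-D3(BJ)/def2-SVP gives for the barrier of a next step computed alike, add the class's median, and the result estimates the ωB97M-V/def2-TZVP barrier within an allowance of 1.2 kcal/mol: of the steps counted, eight of ten or more bear that out. By themselves this step's two barriers differ by 3.7 kcal/mol; the class's median added gives a sum of 6.0 kcal/mol, 0.1 kcal/mol away: within the allowance. This step does not belong to the 48 steps counted.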